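`C[N@+:6](c1ccc(C#N)cc1)([CH2:5][C:4]#[CH:8])[O-:2]>>C[N:6](c1ccc(C#N)cc1)[O:2][CH:8]=[C:4]=[CH2:5]`

`C[N@@+:6](c1ccccc1)([CH2:5][C:4]#[CH:8])[O-:2]>>C[N:6](c1ccccc1)[O:2][CH:8]=[C:4]=[CH2:5]`

Taken from left to right as drawn, each of the two reactions is a [2,3] shift of propargylamine N-oxides to O-allenyl hydroxylamines.

Single change between the two: the group on N6, which is 4-cyanophenyl in the 4-cyanophenyl member and phenyl in the phenyl member. Left-hand side, same for both: N6 is a formally cationic nitrogen with four substituents, namely the aryl ring, a methyl group, O2 with its formal negative charge, and a propargyl chain. That chain runs through the methylene carbon C5 to the alkyne carbons C4 and C8, with C8 at the terminal position. Right-hand side: a neutral molecule in which N6 has three substituents, the aryl ring, the methyl group and O2. O2 is now bonded to C8 of an allene, with C8, C4 and C5 in a row and C5 as the methylene end. Bonds: C8-O2 is new and C5-N6 is gone. C4-C5 is single on the left and double on the right; C8-C4 is triple on the left and double on the right. Where the changed group sits: on N6 on both sides, directly on an atom whose bond breaks, and next to O2. The cyano group is further off, on the ring carbon opposite the one bonded to N6.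

Structures are not part of the comparison: reactants and products are the gas-phase ones in both media; lower means further towards the negative; at 1.0 kcal/mol or less apart, two reaction energies are too close to call; both reaction energies are defined alike: the difference between the reactant and the product, each at its lowest located minimum, with the left-hand side subtracted; the reaction energies compared are electronic ones, from the single level B3LYP-D3(BJ)/def2-SVP.

In the gas phase the 4-cyanophenyl member shows a reaction energy of -28.1 kcal/mol, the phenyl member one of -25.5 kcal/mol; the difference comes to 2.6 kcal/mol, and the lower value belongs to the 4-cyanophenyl member.

For the reaction energy in a conductor-like polarizable continuum model of toluene the calculation returns -25.2 kcal/mol for the 4-cyanophenyl member and -22.3 kcal/mol for the phenyl member: the 4-cyanophenyl member is lower in reaction energy by 2.9 kcal/mol.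

The phenyl member's reaction energy less the 4-cyanophenyl member's equals the energy of an exchange on paper, in which the phenyl member's reaction runs forwards and the 4-cyanophenyl member's backwards.

Putting the conductor-like model of toluene in place of the gas phase shifts the 4-cyanophenyl member's reaction energy by +2.9 kcal/mol and the phenyl member's by +3.2 kcal/mol; that takes the difference from +2.6 kcal/mol to +2.9 kcal/mol: a change of 0.3 kcal/mol.

In this class, where 46 pairs of 36 reactions are counted, this change of medium shifts a reaction energy by 3.6 kcal/mol and the difference within a pair by 0.2 kcal/mol, median sizes; in eight pairs out of ten the difference changes by at most 0.5 kcal/mol; a lower member can be named in the gas phase in 25 pairs: in the conductor-like model of toluene the same member is lower in 23, the other in none, and the call is too close in 2; this pair was itself counted for the class.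

Looking ahead to the next pair of this class, the difference in the conductor-like model of toluene can be put equal to the one in the gas phase, a rule that is off by 0.5 kcal/mol or less eight times out of ten; in 23 of the 25 ranked pairs the lower member stays the same; single reaction energies are shifted at least twice as much, 3.6 kcal/mol against 0.2 kcal/mol in the median; agreement between the two settings is counted; the accuracy of the continuum model is a separate matter.

This pair's own difference changes by 0.3 kcal/mol between the two settings, within the rule's 0.5 kcal/mol; the 4-cyanophenyl member stays the lower member, in the gas phase and in the conductor-like model of toluene.

How often such an estimate holds was counted on some computed cases of the class; for further cases it may hold less often.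

With the geometries unchanged, a better level, ωB97M-V/def2-TZVP, gives gas-phase reaction energies of -20.4 kcal/mol for the 4-cyanophenyl member and -18.3 kcal/mol for the phenyl member.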